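`Fc1ccccc1[C:4]([CH:9]=[C:10]=[O:5])=[O:3].C[C:1]#[CH:6]>>C[c:1]1[o:3][c:4](-c2ccccc2F)[cH:9][c:10](=[O:5])[cH:6]1`

`Fc1ccccc1[C:4]([CH:9]=[C:10]=[O:5])=[O:3].CO[C:1]#[CH:6]>>CO[c:1]1[o:3][c:4](-c2ccccc2F)[cH:9][c:10](=[O:5])[cH:6]1`

Read from left to right, both reactions drawn here are of one class: each is a [4+2] cycloaddition of an alpha-oxoketene with an alkyne to a 4H-pyran-4-one.

The ketene partner is the same in both reactions, and so are the labels of the reacting atoms. In this molecule, the carbonyl carbon C4 bears O3 and an ortho-fluorophenyl ring. C4 is joined through C9, which carries one hydrogen, to the ketene carbon C10, which bears O5. The other partner in each reaction is a terminal alkyne, with the triple bond between C1 and C6 and one hydrogen on C6. Two bonds form in each reaction: O3-C1 joins the carbonyl oxygen to the substituted alkyne carbon, and C10-C6 joins the ketene carbon to the alkyne carbon that carries hydrogen. No bond breaks. The drawn bond O3-C4 drops to a single bond, C4-C9 rises to a double bond, C9-C10 drops to a single bond, and the triple bond C1-C6 becomes a double bond.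

The one group that is changed stands on C1: a methyl group in the methyl member and a methoxy group, attached through its oxygen, in the methoxy member. This group therefore sits directly on an atom that gains a bond.

Each product has a new ring of six members, one of them oxygen. In that ring, C10 carries O5 as a ketone, C4 carries the ortho-fluorophenyl ring, and C1 carries the changed group: `Cc1cc(=O)cc(-c2ccccc2F)o1` from the methyl member and `COc1cc(=O)cc(-c2ccccc2F)o1` from the methoxy member.

The barriers are told at B3LYP-D3(BJ)/def2-SVP, in the gas phase, all of them; no structure is optimised anew for the other kind of energy: geometries and harmonic frequencies are those of B3LYP-D3(BJ)/def2-SVP; no lower barrier is named where the two lie within 1.0 kcal/mol; either member's barrier starts from the separated molecules; for the free energies every molecule counts as an ideal gas at 1 atm and 298.15 K; the free energy, unlike the electronic energy, counts that two separate molecules give up free motion to reach one saddle point.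

The methyl member's barrier stands at 13.1 kcal/mol and the methoxy member's at 3.8 kcal/mol in electronic energy: the methoxy member has the lower one, by 9.3 kcal/mol.

In free energy one finds a barrier of 25.4 kcal/mol for the methyl member and of 17.0 kcal/mol for the methoxy member; the methoxy member's is the lower by 8.4 kcal/mol.

The methyl member's barrier moves by +12.3 kcal/mol from electronic energy to free energy, the methoxy member's by +13.2 kcal/mol: the gap (the methoxy member's barrier less the methyl member's) goes from -9.3 kcal/mol to -8.4 kcal/mol and so moves by 0.9 kcal/mol.

Among 299 counted pairs that 216 reactions of the class form, barriers move by 12.7 kcal/mol in the median, gaps by 0.5 kcal/mol, each taken without its sign; in eight of ten pairs the gap moves by 0.8 kcal/mol at most; among the 196 pairs with a called gap in electronic energy the order is the same in free energy for 170, the other way round for none and too close to call for 26; the count holds this pair too.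

With a further pair of the class in view, the gap in free energy is estimated as the gap in electronic energy, plus or minus 0.8 kcal/mol in eight cases of ten; a barrier by itself moves by 12.7 kcal/mol in the median, at least twice as far as a gap (0.5 kcal/mol); these numbers leave aside how near the harmonic treatment comes to the truth.

Worked on this pair: a move of 0.9 kcal/mol, beyond the 0.8 kcal/mol that eight of ten keep; the order of the two holds, with the methoxy member the lower in electronic energy as in free energy.

How often such an estimate holds was counted on some computed cases of the class; for further cases it may hold less often.

On the same geometries the more reliable ωB97M-V/def2-TZVP gives electronic barriers of 20.6 kcal/mol for the methyl member and 10.7 kcal/mol for the methoxy member.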